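`Cc1ccc([C:7]#[N+:4][N-:1]/[CH:5]=[CH:2]/C)cc1`

C7 carries a para-tolyl group and is triply bonded to N4, which bears the formal positive charge. N1, with the formal negative charge, stands next along the chain and is joined to C5, a carbon with one hydrogen. C5 is double-bonded to C2, the other end of the chain, and C2 carries a methyl group and one hydrogen. The reaction as drawn is `Cc1ccc([C:7]#[N+:4][N-:1]/[CH:5]=[CH:2]/C)cc1>>Cc1ccc([C:7]2=[N:4][N:1]=[CH:5][C@H:2]2C)cc1`. One bond forms, C7-C2, and it joins the two ends of the chain. In the same step C5-C2 drops to a single bond, N1-C5 rises to a double bond, and C7-N4 drops to a double bond. The formal charges are gone in the product, and C2 has become a stereocentre. The product contains a five-membered ring of three carbons and two nitrogens. As drawn, from left to right, this step is a 1,5-electrocyclisation of an N-vinyl nitrile imine.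

How high is the barrier of this step, and from what point is it counted? Does the number stay put when the same structures go to other levels of theory, or when a continuum solvent surrounds them? And where does the step end in energy? One convention comes first: what follows is electronic energy at ωB97M-V/def2-TZVP on geometries from B3LYP-D3(BJ)/def2-SVP in the gas phase, with each barrier counted from the reactant at its lowest located minimum, wherever nothing else is named. The step has to pass a 12.6 kcal/mol barrier above the reactant at its lowest located minimum, in electronic energy at ωB97M-V/def2-TZVP//B3LYP-D3(BJ)/def2-SVP in the gas phase.

A count needs a zero. This reactant is one molecule, and the end of its path offers a starting point of its own. From there the climb comes out as a 12.6 kcal/mol barrier above the minimum at the reactant end of the path, in electronic energy at ωB97M-V/def2-TZVP//B3LYP-D3(BJ)/def2-SVP in the gas phase.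

Next the geometries stay fixed and the energy method changes. Level after level on the same structures (the saddle point and the minima on both sides, from B3LYP-D3(BJ)/def2-SVP), the barrier in electronic energy above the reactant at its lowest located minimum in the gas phase reads 17.0 kcal/mol at B3LYP-D3(BJ)/def2-SVP, 13.9 kcal/mol at B3LYP-D3(BJ)/6-31G(d), 14.1 kcal/mol at ωB97X-D/6-311+G(d,p), 15.5 kcal/mol at ωB97X-D/def2-TZVP and 12.6 kcal/mol at ωB97M-V/def2-TZVP. Three of these levels can also be set against the level that supplied the geometries. With B3LYP-D3(BJ)/def2-SVP as the reference, B3LYP-D3(BJ)/6-31G(d)//B3LYP-D3(BJ)/def2-SVP gives a barrier, counted from the reactant at its lowest located minimum, that is 3.1 kcal/mol lower, in electronic energy in the gas phase. Likewise, with B3LYP-D3(BJ)/def2-SVP as the reference, ωB97X-D/6-311+G(d,p)//B3LYP-D3(BJ)/def2-SVP gives a barrier, counted from the reactant at its lowest located minimum, that is 2.9 kcal/mol lower, in electronic energy in the gas phase. Then, with B3LYP-D3(BJ)/def2-SVP as the reference, ωB97X-D/def2-TZVP//B3LYP-D3(BJ)/def2-SVP gives a barrier, counted from the reactant at its lowest located minimum, that is 1.5 kcal/mol lower, in electronic energy in the gas phase.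

Last comes the surrounding medium, treated with continuum models of two solvents. At B3LYP-D3(BJ)/def2-SVP, in electronic energy, a conductor-like polarizable continuum model of acetonitrile in place of the gas phase lowers the barrier, counted from the reactant at its lowest located minimum, by 1.3 kcal/mol, and at B3LYP-D3(BJ)/def2-SVP, in electronic energy, the SMD (solvation model based on density) continuum model of acetonitrile in place of the gas phase moves the barrier, counted from the reactant at its lowest located minimum, by 1.0 kcal/mol: the two values count as about the same. At B3LYP-D3(BJ)/def2-SVP, in electronic energy, a conductor-like polarizable continuum model of toluene in place of the gas phase moves the barrier, counted from the reactant at its lowest located minimum, by 0.7 kcal/mol: the two values count as about the same, and at B3LYP-D3(BJ)/def2-SVP, in electronic energy, the SMD (solvation model based on density) continuum model of toluene in place of the gas phase moves the barrier, counted from the reactant at its lowest located minimum, by 0.0 kcal/mol: the two values count as about the same.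

Where does the path lead? The step ends at a reaction energy of -49.1 kcal/mol between the minima at the two ends of the path, in electronic energy at ωB97M-V/def2-TZVP//B3LYP-D3(BJ)/def2-SVP in the gas phase. The step also shows a reaction energy of -36.4 kcal/mol between the minima at the two ends of the path, in electronic energy at B3LYP-D3(BJ)/def2-SVP in the gas phase.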